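Looking at `CO/[CH:8]=[CH:5]/[CH:1]=[CH:7]/C.FC(F)C[CH:4]=[O:3]>>CO[C@H:8]1[CH:5]=[CH:1][C@@H:7](C)[C@@H:4](CC(F)F)[O:3]1`, the forecaster thought first of the methoxy group on C8 and reasoned that it should feed electron density down the chain and make C7 the most nucleophilic carbon. The step drawn here, read from left to right, is a hetero-Diels-Alder reaction of a diene with a heterodienophile. Partner A is `C/[CH:7]=[CH:1]/[CH:5]=[CH:8]/OC`, which bears C1, C5, C7 and C8, and partner B is `[O:3]=[CH:4]CC(F)F`, which bears O3 and C4. The drawn product is a six-membered ring holding one oxygen, with the methoxy group on C8, the methyl group on C7 and the difluoroethyl chain on C4. Two bonds form, C7-C4 and C8-O3. C1-C5 rises to a double bond, while C7-C1, C5-C8 and C4-O3 drop to single bonds.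

The forecaster expected C7 to attack the electrophilic carbonyl carbon C4 most tightly. It reasoned that O3 would be a poor partner for the oxygen-bearing C8, and that C8-O3 would trail C7-C4 by a wide margin. The forecaster guessed a definite length for each new bond, with C8-O3 clearly the longer of the two. The forecaster argued that the fluorinated chain should make C4 more electrophilic and should help C7-C4 along. It judged that help to be modest and the methoxy group to be a good donor, and it concluded on one value for the barrier. Last, the forecaster concluded that one advanced bond and one barely started bond should balance out, so that the transition state would be central.

What does the whole step amount to in energy, and how high is the climb? Here the level is ωB97M-V/def2-TZVP//B3LYP-D3(BJ)/def2-SVP in the gas phase, energies are told in electronic energy and a barrier is measured from the separated molecules, save where something else is named. For the complete step the calculation gives a -30.7 kcal/mol reaction energy in electronic energy between the separate, relaxed molecules of the two sides at ωB97M-V/def2-TZVP//B3LYP-D3(BJ)/def2-SVP in the gas phase. The climb to the saddle point is a barrier that comes to 17.3 kcal/mol in electronic energy above the separated molecules at ωB97M-V/def2-TZVP//B3LYP-D3(BJ)/def2-SVP in the gas phase. The blind forecast of 23.5 kcal/mol for the barrier in electronic energy above the separated molecules at ωB97M-V/def2-TZVP//B3LYP-D3(BJ)/def2-SVP in the gas phase lies 6.2 kcal/mol over the calculated value.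

The question now turns to the geometry of the saddle point, and first to the carbon-carbon contact. The optimised structure has C7-C4 measuring 1.99 Å at the transition state. The forecast of 2.02 Å for C7-C4 is 0.03 Å longer than the calculated value and counts as a hit. At the oxygen end, the same structure has C8-O3 measuring 2.15 Å. The forecast of 2.62 Å for C8-O3 is 0.47 Å longer than the calculated value. For scale, the ring at the product end of the path has C7-C4 measuring 1.54 Å at the product end of the path and C8-O3 measuring 1.41 Å. The motion across the saddle point is a single imaginary frequency of 487i cm-1. Of the stretching of the two forming bonds in the imaginary mode, C7-C4 makes up 81%.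

The frontier orbitals of the two partners and the flow of charge between them come next. By bond order is meant the Wiberg bond order in the IAO basis, by charge the IAO charge, at B3LYP-D3(BJ)/def2-SVP. Between the partners, the gap from the HOMO of partner B to the LUMO of partner A at B3LYP-D3(BJ)/def2-SVP, 7.2 eV, is larger than the gap from the HOMO of partner A to the LUMO of partner B at B3LYP-D3(BJ)/def2-SVP, 4.2 eV. Partner A has given up 0.32 e of charge at the transition state, and partner B has taken up 0.32 e of charge at the transition state.

Then comes the question of how far each bond has travelled by the saddle point. The two new bonds show a bond order of 0.51 for C7-C4 at the transition state and a bond order of 0.25 for C8-O3. Within partner A the structure shows a bond order of 1.46 for C1-C5, a bond order of 1.33 for C7-C1 and a bond order of 1.38 for C5-C8. The carbonyl bond of partner B shows a bond order of 1.41 for C4-O3. C7-C4 stands at 51% of its change in bond order, and C8-O3 stands at 25% of its change in bond order. Along the path the bonds change in one stage. On average the two forming bonds stand at 38% of their change in bond order at the transition state. The blind forecast that the transition state would be central does not hold: the saddle point is early.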